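Methyl groups, a trifluoroacetyl group and a methylthio group sit on or next to the reacting atoms of `C/[N:5]=[N+:7](\C)[N-:8]C(=O)C(F)(F)F.CS[C:3]#[CH:2]>>CS[C:3]1=[CH:2][N:5](C)[N:7](C)[N:8]1C(=O)C(F)(F)F`. As drawn, from left to right, this step is a 1,3-dipolar cycloaddition of an azimine to an alkyne. The azimine is a chain of three nitrogens, N5, N7 and N8. N5 carries a methyl group and is drawn with a double bond to N7. N7, the middle atom, carries a second methyl group and the formal positive charge. N8 carries the formal negative charge and is bonded to the carbonyl carbon of the trifluoroacetyl group, whose three fluorines stand on the carbon next to that carbonyl. In the alkyne, C3 carries the sulfur of the methylthio group, and C2 is the terminal carbon, with one hydrogen. Two bonds form in the step. N5-C2 joins the N5 end of the azimine to the hydrogen-bearing carbon of the alkyne. N8-C3 joins the acylated end of the azimine to the sulfur-bearing carbon. N5-N7 is a double bond in the azimine and a single bond in the product. C2-C3 is a triple bond in the alkyne and a double bond in the product. The product is drawn neutral, with no formal charge on any nitrogen. It is a five-membered ring of three nitrogens and two carbons, and each of the three nitrogens has three single bonds. Nothing was optimised in a solvent model: the gas-phase geometries are kept, and the energy in such a model is computed on them as they are; one level serves throughout, B3LYP-D3(BJ)/def2-SVP, and the energies are electronic; every barrier is taken from the separated molecules. This step has a barrier of 5.6 kcal/mol in the gas phase and one of 9.2 kcal/mol in a conductor-like polarizable continuum model of acetonitrile: a change of +3.6 kcal/mol. With 406 steps of this class counted, the median shift of the barrier is +3.6 kcal/mol; eight of ten lie between +1.4 kcal/mol and +5.9 kcal/mol; this step belongs to those counted and lies within that span. Should a further step of the class come up, its barrier in the gas phase plus 3.6 kcal/mol stands for the one in the conductor-like model of acetonitrile, the margin being 2.3 kcal/mol, the farthest that the span runs from its median; the margin takes up the spread of the shift: how near a continuum model comes to a real solvent is another matter; at 2.3 kcal/mol the margin is over half of the median's 3.6 kcal/mol: the rule says which way the barrier shifts rather than how far. For the step at hand, 5.6 kcal/mol plus 3.6 kcal/mol gives 9.2 kcal/mol, the very value computed in the conductor-like model of acetonitrile, to the tenth; without the 3.6 kcal/mol of the rule the gap is 3.6 kcal/mol. B3LYP-D3(BJ)/def2-SVP puts this step's gas-phase barrier too low: on the same geometries ωB97M-V/def2-TZVP gives 12.7 kcal/mol.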